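`CC(C)(C)[C@H:5]([CH3:6])[N+:4](C)(C)[O-:2]`

A tert-butyl group sits on C5 and two methyl groups sit on N4 in the reactant of `CC(C)(C)[C@H:5]([CH3:6])[N+:4](C)(C)[O-:2]>>CC(C)(C)[CH:5]=[CH2:6].C[N:4](C)[OH:2]`. The step drawn here, read from left to right, is a Cope elimination. The reactant, `CC(C)(C)[C@H:5]([CH3:6])[N+:4](C)(C)[O-:2]`, is one neutral molecule, an amine oxide: N4 carries a formal positive charge, and O2, bonded to N4 alone, carries a formal negative charge. C5 is a stereocentre with one hydrogen of its own. It is bonded to N4 and to the methyl carbon C6, and H6 is one of the three hydrogens on C6. In the drawing, the chain O2, N4, C5, C6 connects the oxygen atom to the carbon atom that bears H6. The product side holds two molecules. One is the alkene `CC(C)(C)[CH:5]=[CH2:6]`, where C5 is no longer a stereocentre. The other is the hydroxylamine `C[N:4](C)[OH:2]`, uncharged as drawn, with the former H6 on O2. Three drawn bonds are involved: H6-O2 is the new bond, H6-C6 breaks, and C5-N4 breaks, which parts the two product molecules. C6-C5 rises to a double bond. C6, with two hydrogens, is the methylene end of the alkene, and the tert-butyl group stands on its other carbon, C5.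

Throughout this class one molecule becomes two; both reaction energies are differences between the separate, relaxed molecules of the two sides, product side less reactant side; the geometries, the harmonic frequencies and the energies all come from one level, B3LYP-D3(BJ)/def2-SVP in the gas phase. In electronic energy the reaction energy is 1.2 kcal/mol, with zero-point energy -2.9 kcal/mol: this step's correction comes to -4.1 kcal/mol. The correction is a change in zero-point energy, the energy that every vibration keeps even at absolute zero: two molecules made from one have fewer vibrations together than the one had. Over all 8,144 computed steps in which one molecule becomes two, whatever their class, none larger than 24 non-hydrogen atoms, -3.8 kcal/mol is the median correction, and from -5.0 kcal/mol to -2.4 kcal/mol lie four in five; a step of an unknown class can go by this: take 3.8 kcal/mol off its electronic reaction energy, give or take 1.4 kcal/mol. Among 66 counted steps of this class the median correction is -4.0 kcal/mol; -4.3 kcal/mol to -3.6 kcal/mol holds four in five; this step's own correction lies inside that range. To estimate the reaction energy with zero-point energy of a further step of this class, take 4.0 kcal/mol off its electronic reaction energy and allow 0.4 kcal/mol, as far as that range reaches from the median; it is the correction's spread that the margin measures: how accurate the reaction energy is at this level is another matter. On this step the coarser rule gives -2.6 kcal/mol against -2.9 kcal/mol computed: 0.3 kcal/mol apart, inside the coarser rule's margin of 1.4 kcal/mol. With the class's median instead, 1.2 kcal/mol less 4.0 kcal/mol makes -2.8 kcal/mol, 0.1 kcal/mol away from the computed -2.9 kcal/mol, inside the class's margin of 0.4 kcal/mol; on this step the class's rule is the closer of the two.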